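Exam question: which bonds are made and broken in the step `COC(=O)[c:1]1[n:5][n:6][cH:10][n:8][n:3]1.C[C:7]#[CH:2]>>COC(=O)[C@@:1]12[N:5]=[N:6][C@@H:10]([N:8]=[N:3]1)[CH:2]=[C:7]2C`, and what does the calculation say of its two sides?

As drawn, from left to right, this step is a Diels-Alder reaction of an azine with an alkyne.

The two bonds that have to be made are C1-C7 and C10-C2, both new on the product side, and the drawing marks no link between two atoms as broken outright. Two molecules stand on the left. One, `COC(=O)[c:1]1[n:5][n:6][cH:10][n:8][n:3]1`, is a methyl ester of a tetrazine: a six-membered ring of four nitrogen atoms and two carbon atoms, with C1 and C10 opposite each other across the ring. The other, `[CH:2]#[C:7]C`, is propyne, whose triple bond joins C7 and C2. One molecule stands on the right, `COC(=O)[C@:1]12[N:5]=[N:6][C@H:10]([CH:2]=[C:7]1C)[N:8]=[N:3]2`, a bicyclic adduct with C1 and C10 as its bridgeheads and three bridges of two atoms each, N5-N6, N3-N8 and C7-C2. Each of C1-N3, C1-N5, N8-C10 and N6-C10 drops to a single bond. Each of N3-N8 and N5-N6 rises to a double bond. C7-C2 drops to a double bond. Among the reacting atoms, C1 carries the ester group, C10 a hydrogen atom, C7 the methyl group and C2 a hydrogen atom. The new C1-C7 bond joins the ester-bearing carbon to the methyl-bearing carbon, and the new C10-C2 bond joins the two carbons that each carry hydrogen.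

The level is B3LYP-D3(BJ)/def2-SVP in the gas phase, for geometries and harmonic frequencies too; both reaction energies are differences between the separate, relaxed molecules of the two sides, product side less reactant side; throughout this class two molecules become one. This step's reaction energy is -42.6 kcal/mol in electronic energy and -39.0 kcal/mol with zero-point energy: a correction of +3.6 kcal/mol. Zero-point energy is what vibrations hold even at absolute zero, and the correction is its change from the reactant side to the product side; two molecules end as one, so free motion has turned into further vibrations, and the product side holds more zero-point energy. Over 30,156 computed steps of every class in which two molecules become one (up to 28 non-hydrogen atoms), the median correction is +4.5 kcal/mol, four in five from +3.4 kcal/mol to +5.6 kcal/mol; so the rule by the count of molecules reads, for a step of no known class: its electronic reaction energy plus 4.5 kcal/mol, with 1.1 kcal/mol as the margin. That margin comes from the classes counted, most of them cycloadditions, and holds less often outside them. +3.5 kcal/mol is the median correction of 182 counted steps of this one class; four in five of them lie from +3.0 kcal/mol to +3.9 kcal/mol; this step lies inside that range. On a further step of the class the estimate of the reaction energy with zero-point energy is its electronic reaction energy plus 3.5 kcal/mol, with a margin of 0.5 kcal/mol, that range's farthest reach from its median, which covers at least four in five of the counted steps; the two margins come from how far the corrections scatter; the error of the level itself is in neither. This step by the count of molecules: -38.1 kcal/mol, against -39.0 kcal/mol from the calculation, a gap of 0.9 kcal/mol, inside the count's margin of 1.1 kcal/mol. Worked with the class's median, -42.6 kcal/mol plus 3.5 kcal/mol comes to -39.1 kcal/mol, which lies 0.1 kcal/mol from the computed -39.0 kcal/mol, inside the class's margin of 0.5 kcal/mol; of the two the class's rule lands nearer.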